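The reactant `C[CH-:1][S@@+:2](C)[C:9](C)(C)[CH3:8]` has a formal negative charge on C1, which bears one methyl group and one hydrogen besides S2. S2 carries the formal positive charge and three carbon groups: C1, a methyl group and C9. C9 bears two methyl groups as well as C8, and C8 is itself a methyl carbon whose three hydrogens include H8. The product side is `C[CH2:1][S:2]C`, ethyl methyl sulfide, and `C[C:9](C)=[CH2:8]`, isobutene. The step drawn here, read from left to right, is an alpha',beta elimination of a free sulfonium ylide over five centres, the ylide carbon taking the beta hydrogen, giving an alkene and a sulfide. The new bond is H8-C1: H8 passes from C8 to C1, and C1 ends as the methylene carbon of the ethyl group, with no formal charge. The bonds gone are H8-C8 and C9-S2. S2, now neutral, is a sulfide sulfur with two carbon partners, C1 and a methyl group. C8-C9 rises to a double bond, with C8 as the methylene end. The geometries come from B3LYP-D3(BJ)/def2-SVP and stay the same at both levels; all energies are electronic energies in the gas phase; by reaction energy is meant the difference between the separate, relaxed molecules of the two sides. This step's reaction energy reads -42.4 kcal/mol at B3LYP/def2-SVP and -33.1 kcal/mol at B3LYP-D3(BJ)/def2-SVP, a shift of +9.3 kcal/mol. Over 62 counted steps of this class, the same change of level shifts the reaction energy by +7.5 kcal/mol in the median, by +5.4 kcal/mol to +10.6 kcal/mol in eight of ten; this step, one of those counted, lies inside that span. Given a further step of the class, add 7.5 kcal/mol to the value at B3LYP/def2-SVP, and the result estimates that step's reaction energy at B3LYP-D3(BJ)/def2-SVP, give or take 3.1 kcal/mol, as far as that span reaches from the median; it is the shift's spread that the margin measures: how near either level comes to the true value is another matter. On this step: -42.4 kcal/mol plus 7.5 kcal/mol gives -34.9 kcal/mol; the calculation at B3LYP-D3(BJ)/def2-SVP has -33.1 kcal/mol; the difference, 1.8 kcal/mol, is inside the margin; the rule aside, 9.3 kcal/mol separates the value at B3LYP/def2-SVP from the value at B3LYP-D3(BJ)/def2-SVP.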